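Notes to self on this step, so I can retrace it later: `O=[C:2]1[CH:5]=[C:8](c2ncco2)[C@H:3]1Cl>>O=[C:2]=[CH:5]/[C:8](c1ncco1)=[CH:3]\Cl`.

Right on seeing the structures the forecaster reasoned that the whole cost would be the stretching of C2-C3 while the ring flattens and the two termini rotate.

The step drawn here, read from left to right, is an electrocyclic ring opening of a cyclobutenone to a vinylketene.

Reading the drawing first: the four-membered ring is C2, C5, C8 and C3, with the carbonyl oxygen on C2, the chlorine on C3 and the oxazole ring on C8. C2-C3 breaks and no new bond forms. C2-C5 rises to a double bond, C8-C3 rises to a double bond, and C5-C8 drops to a single bond.

Now the forecast for the barrier. The forecaster mistakenly took the chlorine to turn outward, though it turns inward to end cis to C5 in the drawn product; on that mistaken premise the forecaster reasoned that the chlorine lone pairs could donate into the cleaving bond, and it argued that this should bring the barrier down against unsubstituted cyclobutenone. The forecaster expected slight help from the oxazole ring, one atom away from the breaking bond. The carbonyl on C2 should speed the opening compared with a plain cyclobutene. The forecaster assumed a parent cyclobutenone barrier as its base, and it concluded that the chlorine and the conjugating ring should take the figure down from there.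

For the shape of the saddle point, the forecaster reasoned that losing the four-membered ring would offset making a less stable cumulene, and it inferred that the step should be close to thermoneutral or mildly endothermic. That balance should put the transition state near the middle of the path. The forecaster pictured the breaking bond there as stretched past a single bond and short of full separation. The forecaster concluded that the transition state would be central.

Now to the calculation. Barriers are counted from the reactant at its lowest located minimum; unless something else is named they are given in electronic energy, in the gas phase, at ωB97X-D/def2-TZVP//B3LYP-D3(BJ)/def2-SVP. The climb comes out as a barrier in electronic energy above the reactant at its lowest located minimum at ωB97X-D/def2-TZVP//B3LYP-D3(BJ)/def2-SVP in the gas phase that comes to 35.2 kcal/mol. The blind forecast of 26.0 kcal/mol for the barrier in electronic energy above the reactant at its lowest located minimum at ωB97X-D/def2-TZVP//B3LYP-D3(BJ)/def2-SVP in the gas phase was 9.2 kcal/mol too low. The step as a whole carries a -3.6 kcal/mol reaction energy in electronic energy between the separate, relaxed molecules of the two sides at ωB97X-D/def2-TZVP//B3LYP-D3(BJ)/def2-SVP in the gas phase. At this level, that is further downhill than the forecast of a step close to thermoneutral or mildly endothermic.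

The saddle point has a single imaginary frequency of 597i cm-1, and the path runs in one stage. The breaking bond starts from C2-C3 measuring 1.57 Å at the reactant end of the path and arrives at C2-C3 measuring 2.15 Å at the transition state. The forecast of 2.10 Å for C2-C3 was 0.05 Å too short, which counts as a hit.

Next, the electronic side of the same motion: the charges are IAO charges and the bond orders are of Wiberg's kind, in the IAO basis, at B3LYP-D3(BJ)/def2-SVP. The carbonyl carbon has 0.37 e on C2 at the reactant end of the path and 0.41 e on C2 at the transition state. The chlorine-bearing carbon has -0.14 e on C3 at the reactant end of the path and -0.24 e on C3 at the transition state.

Then the bonds on the list. The computed saddle point carries a C2-C3 bond order of 0.39, a C2-C5 bond order of 1.34 and a C8-C3 bond order of 1.27. Beside these stands a C5-C8 bond order of 1.35. C2-C3 has covered 60% of the way to its product bond order. On where the saddle point sits along the path, the blind forecast that the transition state would be central holds: the transition state is central.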